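`CS[CH:8]=[C:6]=O.C1CO[CH:5]=[CH:7]C1`

The bonds that have to be made are C8-C7 and C6-C5, in the reaction `CS[CH:8]=[C:6]=O.C1CO[CH:5]=[CH:7]C1>>CS[C@@H:8]1[C:6](=O)[C@H:5]2OCCC[C@@H:7]12`. As drawn, from left to right, this step is a [2+2] cycloaddition of a ketene with an alkene to a cyclobutanone.

One partner is the ketene, a chain in which C8 is doubly bonded to C6 and C6 is doubly bonded to oxygen. C8 carries one hydrogen and a methylsulfanyl group: a sulfur atom stands directly on C8, and a methyl group stands on that sulfur. C6 carries no hydrogen, and its two neighbours are C8 and the oxygen.

The other partner is dihydropyran, a six-membered ring of five carbons and one oxygen, with one carbon-carbon double bond. C5 and C7 are the two atoms of that double bond. C5 carries one hydrogen and is bonded directly to the ring oxygen. C7 carries one hydrogen and is bonded to a ring methylene group. The two ends of the double bond thus differ in what stands next to them: oxygen at C5, carbon at C7. The three methylene groups of the ring complete the chain between C7 and the ring oxygen, and none of them takes part in the bond changes.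

The new bonds join the sulfur-bearing carbon C8 to C7, and the oxygen-bearing ketene carbon C6 to C5, the ring carbon that carries oxygen. C8-C6 drops to a single bond. C5-C7 drops to a single bond. C6 keeps its double bond to oxygen and ends up as a ketone carbon. Every hydrogen and every group stays on the atom that carried it, and the drawn scheme has no bond that is lost outright.

The product has a four-membered ring, the cyclobutanone, fused to a six-membered ring that holds one oxygen. The four-membered ring runs from C8 to C6, on to C5, on to C7 and back to C8, and C5-C7 is the edge it shares with the oxygen ring. In the product, C8 bears its hydrogen and the methylsulfanyl group, C5 its hydrogen and the ring oxygen, and C7 its hydrogen and the ring methylene group, while C6 is the carbonyl carbon between C8 and C5. The product is drawn with defined stereocentres at C8, C5 and C7.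

How far a bond has come means the share that it has made of its change in Wiberg bond order between the path's two ends; energies are electronic, at B3LYP-D3(BJ)/def2-SVP, in the gas phase, counted from the complex of the two partners. The barrier comes to 26.1 kcal/mol, the reaction energy to -13.5 kcal/mol. At the saddle point C8-C7 measures 2.72 Å (bond order 0.18) and C6-C5 measures 1.76 Å (bond order 0.57). At the saddle point the two forming bonds have come 41% of their way on the mean; its class, 53 steps computed alike, has a median of 41%, with eight of ten from 26% to 49%: this step lies inside that span. These steps split at their median reaction energy, -28.4 kcal/mol: the more downhill half has its saddle points at a median of 30%, the other half at 47%: in this class the bonds have come less far at the saddle points of the more downhill steps; this step is of the less downhill half. Beside two other classes computed alike, from the most downhill on, each with its median reaction energy and the median of how far the bonds have come at its saddle points: a 1,3-dipolar cycloaddition of an azide to an alkyne, 145 steps: -66.6 kcal/mol, 22%; this step's class, 53 steps: -28.4 kcal/mol, 41%; an azide-tetrazole ring closure, 382 steps: +0.9 kcal/mol, 36%. Of every 100 steps of this step's class 0 have the bond in C8-C7's place further along at the saddle point, 100 the one in C6-C5's place, and in 0 the two are level or no call can be made; in this step C6-C5 is the further along. At the more reliable ωB97M-V/def2-TZVP the median reaction energy for the azide-tetrazole ring closure would be about -5 kcal/mol in place of +0.9 kcal/mol, so over half of the steps counted for it are downhill, not uphill.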